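`CCO[C:5](=[CH2:7])[CH2:1][O:6][C:2](C)=[S:3]`

An ethoxy group sits on C5 and a methyl group on C2 in the step `CCO[C:5](=[CH2:7])[CH2:1][O:6][C:2](C)=[S:3]>>CCO[C:5]([CH2:7][S:3][C:2](C)=[O:6])=[CH2:1]`. The step drawn here, read from left to right, is a [3,3] rearrangement of an O-allylic thiono compound to the S-allylic thiolo compound, drawn as one step.

On the left, C5 is an alkene carbon: it carries the ethoxy oxygen, a double bond to the methylene end C7 and a single bond to the methylene carbon C1. C1 is bound to O6, and O6 to C2, which holds the methyl group and a double bond to the sulfur S3. C1 and C7 each carry two hydrogens and no further group. The six atoms S3, C2, O6, C1, C5 and C7 form an open chain in this molecule, with S3 and C7 at its two ends.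

On the right stands a thiolo compound, in which S3 links C2 to C7, C2 is a carbonyl carbon with O6 as its oxygen, and C1 is the methylene end of the alkene. S3-C7 forms, between the sulfur and the carbon at the far end of the chain. O6-C1 breaks. C2-O6 rises to a double bond, and S3-C2 drops to a single bond. C1-C5 rises to a double bond, and C5-C7 drops to a single bond.

Electronic energies in the gas phase are used throughout; both levels are run on one set of geometries, from B3LYP-D3(BJ)/def2-SVP; a reaction energy is the difference between the reactant and the product, each at its lowest located minimum. The reaction energy of this step is -12.0 kcal/mol at M06-2X/def2-TZVP, -13.8 kcal/mol at ωB97M-V/def2-TZVP; that is a shift of -1.8 kcal/mol. For this class (344 counted steps), the median shift is -1.4 kcal/mol, with eight of ten between -1.8 kcal/mol and -1.1 kcal/mol; among those counted, this step lies at the lower end of that span. For a further step of this class, the class's rule gives its reaction energy at ωB97M-V/def2-TZVP as the one at M06-2X/def2-TZVP less 1.4 kcal/mol, usually to within 0.4 kcal/mol, that span's farthest reach from its median; it is the shift's spread that the margin measures: how near either level comes to the true value is another matter. Applied to this step, the rule turns -12.0 kcal/mol into -13.4 kcal/mol (less 1.4 kcal/mol), against -13.8 kcal/mol at ωB97M-V/def2-TZVP; 0.4 kcal/mol apart, inside the margin.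

How often such an estimate holds was counted on some computed cases of the class; for further cases it may hold less often.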